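How high is the barrier in front of this aryl radical and its own allyl group? I write the step down: `O[C@@H]1[C@H]([C@@H]([C@H](O[C@H]1Oc1[c:4]c(OC[CH:1]=[CH2:6])c(C(=O)C)c(OC)c1)CO)O)O>>[C@@H]1(O)[C@@H](CO)O[C@H]([C@@H]([C@H]1O)O)Oc1[c:4]2c(c(c(c1)OC)C(=O)C)OC[CH:1][CH2:6]2`

What happens here is an attack of an aryl radical on an allyl group that makes a six-membered ring.

I read the left side. C4 is the ring carbon with the open valence, and it bears no hydrogen. One neighbour of C4 carries the oxygen of the sugar unit. The other neighbour carries the ether oxygen of the allyl group. That oxygen is joined to a methylene, the methylene is joined to C1, and C1 is double-bonded to the terminal carbon C6. The acetyl and methoxy groups sit on other ring carbons. I do the bookkeeping. C6-C4 forms. No bond breaks as drawn. C6-C1 turns into a single bond. On the right, C1 carries the open valence.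

Two questions now. How far apart are C6 and C4 in the transition structure? What does the double bond look like there?

I take the new bond. The optimised structure shows C6-C4 measuring 2.32 Å at the transition state.

Now C6-C1. I set two pictures side by side: a C6-C1 distance of 1.32 Å at the path's reactant end, and a C6-C1 distance of 1.34 Å at the transition state.

One picture remains: a C6-C4 distance of 1.51 Å in the path's last minimum, with C6-C1 of length 1.48 Å at the path's end.

Now I need energies, and barriers start from the minimum at the start of the path, in gas-phase electronic energy. The neural network potential OrbMol v2 provided structures and energies.

How high is it? The climb comes out as a barrier of 8.0 kcal/mol. The path began from a single starting conformer.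

And where does the step finish? I write down a reaction energy of -40.6 kcal/mol, between the minima at either end. The potential stands in for ωB97M-V in def2-TZVPD.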